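`CC(=O)N/[C:8](=[CH:7]/[CH:2]=[CH2:6])[CH:9]=[CH2:3]>>CC(=O)N[C:8]1=[CH:9][CH2:3][CH2:6][CH:2]=[CH:7]1`

`CC(=O)c1ccc(/[C:8](=[CH:7]/[CH:2]=[CH2:6])[CH:9]=[CH2:3])cc1>>CC(=O)c1ccc([C:8]2=[CH:9][CH2:3][CH2:6][CH:2]=[CH:7]2)cc1`

The pair shown is made of two reactions of a single class: each time, from left to right as drawn, a 6 pi electrocyclic ring closure.

The acetamido member and the 4-acetylphenyl member share the same six reacting carbons, and each label means the same atom in both drawings. On the left-hand side of each reaction stands an open chain, C6, C2, C7, C8, C9 and C3 in that order, with three double bonds and a methylene group at each end. On the right-hand side stands a six-membered ring with two double bonds.

The ring closes through one new bond: C6-C3 forms between the two chain ends. C6-C2 drops to a single bond, C7-C8 drops to a single bond and C9-C3 drops to a single bond, so the three double bonds of the chain are gone. C2-C7 rises to a double bond, and C8-C9 rises to a double bond.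

The one group that is changed hangs on C8. In the acetamido member it is the acetamido group, joined through its nitrogen; in the 4-acetylphenyl member it is the 4-acetylphenyl group, joined through a carbon of its benzene ring. On both sides it sits directly on C8, an atom whose bonds change. C8 is not an end of the new bond: C9 stands between it and C3, while C7 and C2 stand between it and C6.

Right-hand side less left-hand side, taken between the reactant and the product, each at its lowest located minimum: that is either member's reaction energy; what is compared throughout is the reaction energy at B3LYP-D3(BJ)/def2-SVP in the gas phase; the four numbers rest on the structures optimised at B3LYP-D3(BJ)/def2-SVP, on which the harmonic frequencies are computed at the same level; two reaction energies within 1.0 kcal/mol of each other are too close to call; otherwise the more negative one is named as the lower; in the free energies the temperature is 298.15 K and each molecule is an ideal gas at 1 atm.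

In electronic energy the acetamido member shows a reaction energy of -17.6 kcal/mol, the 4-acetylphenyl member one of -18.8 kcal/mol: the 4-acetylphenyl member is lower in reaction energy by 1.2 kcal/mol.

The reaction energies in free energy are -14.3 kcal/mol (the acetamido member) and -15.7 kcal/mol (the 4-acetylphenyl member), so that the 4-acetylphenyl member lies 1.4 kcal/mol lower.

The difference, the 4-acetylphenyl member's reaction energy less the acetamido member's, is what a formal exchange would cost or give: the 4-acetylphenyl member's reaction forwards together with the acetamido member's backwards.

The step from electronic energy to free energy changes the reaction energy of the acetamido member by +3.3 kcal/mol and that of the 4-acetylphenyl member by +3.1 kcal/mol; the difference was -1.2 kcal/mol and becomes -1.4 kcal/mol: a change of 0.2 kcal/mol.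

From 97 reactions of this class 146 pairs were formed and counted: this change of the kind of energy shifts a reaction energy by 3.2 kcal/mol and the difference within a pair by 0.2 kcal/mol, median sizes; in eight pairs out of ten the difference changes by at most 0.7 kcal/mol; a lower member is named in electronic energy in 101 pairs; in free energy that member stays lower in 84, gives way in none, and the call is too close in 17; the pairs counted for the class include this pair.

For one more pair from the class, take the difference as it stands in electronic energy and use that value in free energy: eight pairs out of ten stay within 0.7 kcal/mol; the ranking is kept in 84 of 101 ranked pairs; a difference changes by 0.2 kcal/mol in the median, a reaction energy on its own shifts by 3.2 kcal/mol: at least twice as much; agreement between the two settings is counted; the accuracy of the harmonic treatment is a separate matter.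

Carried over unchanged, this pair's difference would be off by 0.2 kcal/mol, within the 0.7 kcal/mol allowed; and the 4-acetylphenyl member keeps the lower reaction energy from electronic energy to free energy.

How often such an estimate holds was counted on some computed cases of the class; for further cases it may hold less often.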